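Start with what the forecaster could see and what it could not. It had the structures and the bonds that change, and it saw no number from the calculation. Put yourself in that seat and look at the reaction as drawn: `c1(cccc(C[N:5](Cc2nc(C(O)=O)ccc2)[C@@H](C)C(=O)O)n1)C(O)=O.C[CH2:8][Br:7]>>C[C@H]([N+:5](Cc1nc(ccc1)C(O)=O)([CH2:8]C)Cc1cccc(n1)C(=O)O)C(=O)O.[Br-:7]`

What happens here is a substitution of halide by a tertiary amine.

What can you read off the drawing? In the substrate, N5 is bonded to three carbons: one bears a methyl group and a carboxylic acid group, and the other two are methylene groups, each joined to a pyridine ring that carries its own carboxylic acid group. In the bromoethane, C8 is the methylene carbon and holds Br7. N5-C8 forms and C8-Br7 breaks. Two neutral molecules appear on the left and two ions on the right: N5 carries a positive formal charge in the product, and Br7 is a bromide anion.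

So how high a barrier, and what lengths at the transition state? The forecaster reasoned that separating two ions from neutral partners should cost energy. It reasoned that N5 should be a poor nucleophile, because its three substituents would withdraw electron density and get in the way of the approach. The methyl group of the ethyl partner was expected to add further hindrance near the nitrogen. The forecaster argued that an acid proton could reach the departing bromide, and that this contact should offset much of the penalty. It concluded that the barrier should be somewhat lower than an unassisted case would give. That same contact was expected to push the bromide further out, leaving C8-Br7 strongly stretched. The forming N5-C8 bond should be fairly advanced, though the substituents on N5 would keep it from getting shorter.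

Now for the calculation.

The neural network potential OrbMol v2 supplied both geometries and energies.

Gas-phase free energy (Grimme's treatment of low modes, 1 atm and 298 K) is meant, measured from the complex of both partners, where nothing else is named.

How high is the climb? The calculation returns a barrier of 35.5 kcal/mol. The blind forecast of 30.0 kcal/mol for the barrier lies 5.5 kcal/mol under the calculated value. The path started from one starting conformer.

What does the saddle point look like? For this question, bond orders (Wiberg) and charges were computed with GFN2-xTB. The saddle point has an N5-C8 bond order of 0.36 in the transition structure and a C8-Br7 bond order of 0.51. Between the partners, the substrate has given up charge at the saddle point, and the bromoethane has taken up charge at the saddle point.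

Now the distances, and you can take the breaking bond first. The reactant shows C8-Br7 measuring 1.96 Å at the start of the path, and the saddle point shows C8-Br7 of length 2.55 Å at the saddle point. The guess of 2.55 Å for C8-Br7 is exactly the calculated value.

And the forming bond? The product has N5-C8 measuring 1.52 Å at the product end of the path, and the saddle point has N5-C8 at 2.00 Å in the transition structure. The forecast of 2.08 Å for N5-C8 is 0.08 Å longer than the calculated value. The potential approximates ωB97M-V in def2-TZVPD.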